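What is the barrier of this step in two kinds of calculation on one set of geometries, and what is to be allowed for on a next step of its class?

In the reaction as drawn, `C[CH:2]=[CH2:5].C#C[C:1]1([OH:6])N[CH2:9]1>>C#C[C:1](N[CH2:9][CH:2](C)[CH3:5])=[O:6]`, C1 of the aziridine carries a hydroxyl group and an ethynyl group. That hydroxyl group is O6-H6, with O6 bonded to C1. The aziridine has a three-membered ring of C1, C9 and a nitrogen atom; C9 is the ring methylene group, and the nitrogen bears one hydrogen. The other molecule is propene: C2 bears a methyl group and one hydrogen, and C5 is the terminal methylene end of the double bond C2-C5. Neither molecule carries a formal charge. What is called its class here: steps of two public data sets, computed anew, whose bonds form, break and change in order between the same elements and in the same pattern as this one's.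

Two bonds form in this step and two break. C2-C9 forms between the inner alkene carbon of propene and the ring methylene carbon. C5-H6 forms at the terminal alkene carbon, and the hydrogen that it takes up is the hydroxyl hydrogen, so O6-H6 breaks. C9-C1 breaks as well, and that is the carbon-carbon bond of the aziridine ring. The nitrogen keeps its bonds to C1 and to C9. C1-O6 rises to a double bond, and C2-C5 drops to a single bond. At the saddle point the reacting atoms form a ring of six atoms: C5, H6, O6, C1, C9 and C2.

The product is an open-chain amide. C1 now bears the carbonyl oxygen O6, the nitrogen and the ethynyl group, and the nitrogen bears a new isobutyl group, attached through C9.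

Electronic energies in the gas phase, barriers from the separated molecules; both levels on geometries from B3LYP-D3(BJ)/def2-SVP. Between B3LYP/def2-SVP and B3LYP-D3(BJ)/def2-SVP this step's barrier moves by -6.9 kcal/mol: from 42.8 kcal/mol to 35.9 kcal/mol. The class's own record, 68 steps computed alike: a median move of -6.6 kcal/mol, eight of ten from -8.1 kcal/mol to -5.6 kcal/mol: this step lies inside that span. What to allow for on a next step of this class computed alike: 1.5 kcal/mol around the barrier at B3LYP/def2-SVP with the class's median added, as in eight of ten or more of these steps. This step's own sum, 36.2 kcal/mol, misses its barrier at B3LYP-D3(BJ)/def2-SVP by 0.3 kcal/mol: within the allowance; without the median added the miss is 6.9 kcal/mol; this step is itself among the 68 steps counted.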